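Notes to self on the step `C[C:1](C)=[CH:2]O.N[CH:7]=[O:8]>>C[C:1]1(C)[O:8][CH:7](N)[CH:2]1O`. Read the groups off the drawing to begin with. In `C[C:1](C)=[CH:2]O`, C1 carries two methyl groups and C2 carries a hydroxyl group and one hydrogen. In `N[CH:7]=[O:8]`, C7 carries the amino group and one hydrogen and is doubly bonded to O8. The product `C[C:1]1(C)[O:8][CH:7](N)[CH:2]1O` is a ring of four atoms as drawn, three carbons and one oxygen. Two new bonds are needed: C2-C7 forms and C1-O8 forms. Meanwhile C1-C2 drops to a single bond, and C7-O8 drops to a single bond.

What would one say from the structures alone? The forecaster reasoned that a four-centre closure of two double bonds should be costly, since both would have to be strongly distorted and could not overlap well. The forecaster thought the polarities were mismatched. It reasoned that the hydroxyl group makes C1 the electron-rich carbon, and that this carbon would have to bond to the electron-rich end of the carbonyl group. It reasoned that the amino group would mute the electrophilic character of C7. The forecaster judged the carbon-carbon contact to be the more favourable one, so it expected C2-C7 to be further along at the saddle point. C1-O8 was expected to be the longer of the two contacts.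

The RGD1 data set reports no path followed from this saddle point at a DFT level; it assigned the saddle point to this reaction with a trained classifier. The saddle point and the energies are the set's: electronic energies at B3LYP-D3/TZVP in the gas phase, each side as the set optimised it, each molecule on its own. Ours, at B3LYP-D3(BJ)/def2-SVP on the set's geometries, are the bond orders (Wiberg, IAO basis) and the IAO charges.

How long are the two contacts? The optimised saddle point has lengths of 1.81 Å for C2-C7 and 2.18 Å for C1-O8 at the transition state. For the carbon-carbon contact, the forecast of 2.00 Å for C2-C7 was 0.19 Å too long. The forecast of 2.12 Å for C1-O8 was 0.06 Å too short, which counts as a hit.

How far has each bond come? In shares of the change, C2-C7 stands at 62% of its change in bond order, and C1-O8 stands at 26% of its change in bond order. As to the two forming bonds set side by side, the blind forecast that C2-C7 would be further along than C1-O8 at the transition state holds: at the transition state, C1-O8 is less advanced than C2-C7. The two former double bonds appear as C1-C2 with a bond order of 1.16 at the transition state and C7-O8 with a bond order of 1.22. On the position of the saddle point between the two sides: this is a central transition state.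

How high is it? The calculation gives a barrier above the separate reactants that comes to 52.7 kcal/mol. On that height, the blind forecast of 42.0 kcal/mol for the barrier was 10.7 kcal/mol too low. Comparing the two sides yields a reaction energy that comes to 11.1 kcal/mol. For the way back, opening the ring has a 41.6 kcal/mol reverse barrier above the product.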